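Question: for the shift of a methyl group from nitrogen to oxygen in `CC[N+](C)(N)[O-]`, what does a forecast made from the structures alone say about the saddle point and the barrier, and what does the calculation give?

The forecaster could see the two drawn structures, the list of bonds that change, and what was asked. It could see no number of the calculation. The structures are these. In the reactant `CC[N+:1](N)([O-:3])[CH3:9]` the nitrogen N1 bears a formal positive charge and four substituents: an ethyl group, an amino group, the methyl carbon C9 and the oxygen O3, which bears the formal negative charge. In the product `CC[N:1](N)[O:3][CH3:9]` both formal charges are gone, and the methyl group sits on O3. Two bonds change: C9-O3 forms and C9-N1 breaks. N1 and O3 are bonded on both sides, so the three reacting atoms make a ring of three at the saddle point.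

The forecaster reasoned that a saturated methyl group would bridge two atoms poorly, since it thought the group had neither a lone pair nor a pi system to spread the partial bonds. It expected the amino and ethyl groups on the nitrogen to give some help, but it judged that this help would not change the barrier dramatically. The barrier should therefore be high, in the forecaster's view. For the geometry, the forecaster pictured a bridged ring of three atoms in which both partial bonds would be long. It thought that the loss of the charge separation should shift the transition state slightly toward the reactant, but it concluded that the tight ring would keep both bonds near the same length. The forecaster judged the position to be central.

The RGD1 data set gives the saddle point and the energies: electronic energies at B3LYP-D3/TZVP in the gas phase, each side as the set optimised it. Ours, on the set's geometries, are the bond orders (Wiberg, IAO basis) and the IAO charges, at B3LYP-D3(BJ)/def2-SVP. The set assigned the saddle point to this reaction with a trained classifier, and it reports no path followed from it at a DFT level.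

At the saddle point the calculation gives C9-O3 at 1.90 Å and C9-N1 at 1.80 Å at the transition state. The same geometry carries a bond order of 0.41 for C9-O3 and a bond order of 0.51 for C9-N1. On how far each has come: C9-O3 stands at 38% of its change in bond order, and C9-N1 stands at 46% of its change in bond order. For the pair, on average the two forming and breaking bonds stand at 42% of their change in bond order. The charges on the ring show N1 with a charge of 0.14 e, C9 with a charge of -0.15 e and O3 with a charge of -0.59 e.

Now the energies. The calculation gives a barrier above the reactant that comes to 61.5 kcal/mol. Between the two sides it gives a reaction energy of -10.4 kcal/mol. For the back reaction it gives a reverse barrier above the product that comes to 71.9 kcal/mol.

The verdicts come item by item. On the forming bond: the blind forecast of 1.98 Å for C9-O3 at the transition state is 0.08 Å longer than the calculated value and counts as a hit. On the breaking bond: the forecast of 2.02 Å for C9-N1 is 0.22 Å longer than the calculated value. On the position of the saddle point: the blind forecast that the transition state would be central holds: the transition state is central. On the height of the climb: the blind forecast of 45.0 kcal/mol for the barrier lies 16.5 kcal/mol under the calculated value.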